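`C[C:6](C)=[S+:9][O-:8].C[C:1]#[CH:7]>>C[C:6]1(C)[S:9][O:8][C:1](C)=[CH:7]1`

`C[C:6](C)=[S+:9][O-:8].Fc1c(F)c(F)c([C:1]#[CH:7])c(F)c1F>>C[C:6]1(C)[S:9][O:8][C:1](c2c(F)c(F)c(F)c(F)c2F)=[CH:7]1`

Each of the two reactions drawn here, read from left to right, is a 1,3-dipolar cycloaddition of a sulfine (a thiocarbonyl oxide) to an alkyne.

What stays the same in both reactions is the sulfine: a sulfur, S9, with a formal plus charge, bonded to oxygen O8, which has a formal minus charge, and double-bonded to carbon C6, which holds two methyl groups. The other partner in each case is a terminal alkyne, with C7 as the end carbon holding a hydrogen and C1 as the inner carbon, the two joined by a triple bond. The methyl member and the pentafluorophenyl member share the same bond changes. Two new bonds form, C6-C7 and O8-C1. The C6-S9 bond drops to a single bond, and C7-C1 drops to a double bond. Nothing leaves: every atom of both partners ends up in the product, and the formal charges are gone from the drawing. The one thing changed is the group on C1. In the methyl member that group is a methyl; in the pentafluorophenyl member it is a benzene ring with five fluorines, bonded to C1 through its sixth ring carbon. Either way the group stands directly on a reacting atom, one that takes on a new bond. Each product is a ring of five atoms, running C6, S9, O8, C1, C7, with a double bond between C1 and C7, and the changed group stays on C1.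

Either member's barrier starts from the separated molecules; the numbers compared are electronic energies in the gas phase; one set of geometries, from B3LYP-D3(BJ)/def2-SVP, serves both levels; which barrier is the lower is said only for gaps over 1.0 kcal/mol. For the methyl member the barrier at B3LYP-D3(BJ)/def2-SVP is 14.2 kcal/mol, for the pentafluorophenyl member it is 11.1 kcal/mol: the two lie 3.1 kcal/mol apart, and the pentafluorophenyl member has the lower barrier. At B3LYP-D3(BJ)/def2-TZVP one finds a barrier of 21.5 kcal/mol for the methyl member and of 18.3 kcal/mol for the pentafluorophenyl member, a gap of 3.2 kcal/mol with the pentafluorophenyl member as the lower. With the change of level the methyl member's barrier moves by +7.3 kcal/mol and the pentafluorophenyl member's by +7.2 kcal/mol: the gap (the pentafluorophenyl member's barrier less the methyl member's) goes from -3.1 kcal/mol to -3.2 kcal/mol and so moves by 0.1 kcal/mol. With 562 pairs of 457 reactions of this class counted, the sizes of the moves have these medians: 8.1 kcal/mol for a barrier, 0.6 kcal/mol for a gap; for eight of ten gaps the move is 1.0 kcal/mol or less; counted over the 276 pairs whose gap is called at B3LYP-D3(BJ)/def2-SVP: the same order at B3LYP-D3(BJ)/def2-TZVP in 217, the other order in none, too close to call in 59; this pair is among those counted. Where a further pair of the class comes in, the estimate of the gap at B3LYP-D3(BJ)/def2-TZVP is the gap at B3LYP-D3(BJ)/def2-SVP, to within 1.0 kcal/mol in eight cases of ten; a single barrier is another matter: its median move, 8.1 kcal/mol, is at least twice the gap's, 0.6 kcal/mol; none of these numbers says how accurate either level is. With 0.1 kcal/mol, the move of this pair's gap lies within the allowance of 1.0 kcal/mol; the order of the two holds, with the pentafluorophenyl member the lower at B3LYP-D3(BJ)/def2-SVP as at B3LYP-D3(BJ)/def2-TZVP.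

How often such an estimate holds was counted on some computed cases of the class; for further cases it may hold less often.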